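On the page stands `C/[C:7](N)=[N:5]/[CH:4](O)[N:2](C)N>>C[C:7](N)(/[N:5]=[CH:4]/O)[N:2](C)N`. The forecaster thought of a transfer inside one molecule: N2 would pass from C4 over to C7, with N5 as the pivot.

Read the drawing atom by atom. On the left, C4 carries a hydrogen, the hydroxyl oxygen, N5 and N2. C7 carries a methyl group, an amino group and a double bond to N5. N2 carries a methyl group and an amino group, and it keeps both on the right. There, C7 holds N2 and N5 by single bonds, and C4 is double-bonded to N5. So N2-C7 forms, C4-N2 breaks, C7-N5 drops to a single bond and C4-N5 rises to a double bond.

The forecaster reasoned that the lone pair on the hydroxyl oxygen would push electrons into C4 as C4-N2 stretched. It expected the lone pair of N2 to add to C7 in the same motion. It pictured all of this in one ring of four atoms. It reasoned that N2 would keep its lone pair engaged on both sides, and it thought this would keep the barrier under that of a pure four-centre shift. The forecaster argued that the step would cost energy, since the amidine conjugation would be lost and only a simple double bond beside a hydroxyl group would be gained. It concluded that the transition state would be late, and it guessed a figure for the barrier on the same reasoning. For the geometry the forecaster expected the forming bond N2-C7 to be somewhat shorter than the breaking bond C4-N2, and it guessed a length for each.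

Now the calculation. Barriers are counted from the minimum at the reactant end of the path; unless something else is named they are given in electronic energy, in the gas phase, at ωB97M-V/def2-TZVP//B3LYP-D3(BJ)/def2-SVP.

Anyone planning around this step asks about the height of the climb. With the saddle point and the minima on both sides kept as optimised at B3LYP-D3(BJ)/def2-SVP, the barrier in electronic energy above the minimum at the reactant end of the path in the gas phase comes to 53.7 kcal/mol at B3LYP-D3(BJ)/def2-SVP, 52.2 kcal/mol at M06-2X/def2-TZVP and 51.0 kcal/mol at ωB97M-V/def2-TZVP. The blind forecast of 40.0 kcal/mol for the barrier in electronic energy above the minimum at the reactant end of the path at ωB97M-V/def2-TZVP//B3LYP-D3(BJ)/def2-SVP in the gas phase lies 11.0 kcal/mol under the calculated value. Alongside the climb sits a 15.1 kcal/mol reaction energy in electronic energy between the minima at the two ends of the path at ωB97M-V/def2-TZVP//B3LYP-D3(BJ)/def2-SVP in the gas phase.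

The saddle point itself carries a single imaginary frequency of 168i cm-1. Then the motion in that mode: of the stretching of the two forming and breaking bonds in the imaginary mode, C4-N2 makes up 90%.

Next come the two bonds that trade the nitrogen between the carbons. The optimised structures have N2-C7 at 1.48 Å at the product end of the path and N2-C7 at 1.64 Å at the transition state. The forecast of 1.88 Å for N2-C7 is 0.24 Å longer than the calculated value.

The bond that goes is the other half of the story. Its record in the calculation is C4-N2 at 1.47 Å at the reactant end of the path and C4-N2 at 1.75 Å at the transition state. The forecast of 1.98 Å for C4-N2 is 0.23 Å longer than the calculated value.

Lengths alone leave the electrons out of the account, and a chemist will want those too. By bond order is meant the Wiberg bond order in the IAO basis, by charge the IAO charge, at B3LYP-D3(BJ)/def2-SVP. The two bonds at the travelling nitrogen come out with an N2-C7 bond order of 0.75 at the transition state and a C4-N2 bond order of 0.60. The two links to N5 make up the rest of the ring, with a C7-N5 bond order of 1.07 and a C4-N5 bond order of 1.23.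

The charges are worth a glance as well. N2 carries -0.18 e on N2 at the reactant end of the path and -0.02 e on N2 at the transition state. The receiving carbon has 0.28 e on C7 at the reactant end of the path and 0.34 e on C7 at the transition state.

That leaves the question of how far each bond has travelled. N2-C7 has made 79% of its change in bond order. C4-N2 has made 37% of its change in bond order. On average the two forming and breaking bonds stand at 58% of their change in bond order. The blind forecast that the transition state would be late does not hold: the transition state is central.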